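The ring in which the bonds change holds five atoms at the saddle point of the step `CC(C)[C:7]#[N+:4][O-:5].C1CC1[C:6]#[CH:2]>>CC(C)[c:7]1[n:4][o:5][c:6](C2CC2)[cH:2]1`: C7, N4, O5, C6 and C2. As drawn, from left to right, this step is a 1,3-dipolar cycloaddition of a nitrile oxide to an alkyne.

In `CC(C)[C:7]#[N+:4][O-:5]` the isopropyl group stands on C7, a triple bond joins C7 to N4, and N4, with a formal positive charge, carries O5, with a formal negative charge. In `[CH:2]#[C:6]C1CC1` the cyclopropyl group stands on C6, and a triple bond joins C6 to the terminal carbon C2, which bears one hydrogen. Two bonds form: C7-C2 and O5-C6. In the product, `CC(C)[c:7]1[cH:2][c:6](C2CC2)[o:5][n:4]1`, C7, N4, O5, C6 and C2 make up a ring of five atoms, with the isopropyl group on C7 and the cyclopropyl group on C6.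

The saddle point and the minima on both sides were optimised at B3LYP-D3(BJ)/def2-SVP, and each other level in this discussion is a single point on those structures. What barrier does each level give, and what reaction energy? How far does each barrier stand from the value at the level of the optimisation?

Throughout, the level is B3LYP-D3(BJ)/def2-SVP in the gas phase, the energies are given in electronic energy and a barrier is counted from the separated molecules, unless something else is named. The optimised saddle point carries a barrier that comes to 10.1 kcal/mol above the separated molecules, in electronic energy at B3LYP-D3(BJ)/def2-SVP in the gas phase. Five other levels then enter. The first single point gives a barrier that comes to 13.9 kcal/mol above the separated molecules, in electronic energy at B3LYP/6-31G(d)//B3LYP-D3(BJ)/def2-SVP in the gas phase. The second yields a barrier that comes to 15.5 kcal/mol above the separated molecules, in electronic energy at B3LYP/def2-SVP//B3LYP-D3(BJ)/def2-SVP in the gas phase. The third supplies a barrier that comes to 12.5 kcal/mol above the separated molecules, in electronic energy at B3LYP-D3(BJ)/def2-TZVP//B3LYP-D3(BJ)/def2-SVP in the gas phase. The fourth brings a barrier that comes to 10.4 kcal/mol above the separated molecules, in electronic energy at PBE0-D3(BJ)/def2-SVP//B3LYP-D3(BJ)/def2-SVP in the gas phase. For the fifth, the calculation reports a barrier that comes to 16.4 kcal/mol above the separated molecules, in electronic energy at ωB97X-D/def2-TZVP//B3LYP-D3(BJ)/def2-SVP in the gas phase.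

Now the reaction energies, in the same order. The optimised structures carry a reaction energy that comes to -83.4 kcal/mol between the separate, relaxed molecules of the two sides, in electronic energy at B3LYP-D3(BJ)/def2-SVP in the gas phase. From the first single point comes a reaction energy that comes to -81.0 kcal/mol between the separate, relaxed molecules of the two sides, in electronic energy at B3LYP/6-31G(d)//B3LYP-D3(BJ)/def2-SVP in the gas phase. The second delivers a reaction energy that comes to -77.5 kcal/mol between the separate, relaxed molecules of the two sides, in electronic energy at B3LYP/def2-SVP//B3LYP-D3(BJ)/def2-SVP in the gas phase. The third yields a reaction energy that comes to -77.0 kcal/mol between the separate, relaxed molecules of the two sides, in electronic energy at B3LYP-D3(BJ)/def2-TZVP//B3LYP-D3(BJ)/def2-SVP in the gas phase. The fourth gives a reaction energy that comes to -91.1 kcal/mol between the separate, relaxed molecules of the two sides, in electronic energy at PBE0-D3(BJ)/def2-SVP//B3LYP-D3(BJ)/def2-SVP in the gas phase. The fifth closes the series with a reaction energy that comes to -83.1 kcal/mol between the separate, relaxed molecules of the two sides, in electronic energy at ωB97X-D/def2-TZVP//B3LYP-D3(BJ)/def2-SVP in the gas phase.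

That leaves the distance of each barrier from the value at the level of the optimisation. For the first single point, in electronic energy in the gas phase, the change from B3LYP-D3(BJ)/def2-SVP to B3LYP/6-31G(d)//B3LYP-D3(BJ)/def2-SVP raises the barrier, counted from the separated molecules, by 3.8 kcal/mol. As for the second single point, which leaves out the dispersion term, at B3LYP-D3(BJ)/def2-SVP, in electronic energy, the D3(BJ) dispersion term lowers the barrier, counted from the separated molecules, by 5.4 kcal/mol. For the third, in electronic energy in the gas phase, the change from B3LYP-D3(BJ)/def2-SVP to B3LYP-D3(BJ)/def2-TZVP//B3LYP-D3(BJ)/def2-SVP raises the barrier, counted from the separated molecules, by 2.4 kcal/mol. For the fourth, in electronic energy in the gas phase, the change from B3LYP-D3(BJ)/def2-SVP to PBE0-D3(BJ)/def2-SVP//B3LYP-D3(BJ)/def2-SVP moves the barrier, counted from the separated molecules, by 0.3 kcal/mol: the two values count as about the same. For the fifth, in electronic energy in the gas phase, the change from B3LYP-D3(BJ)/def2-SVP to ωB97X-D/def2-TZVP//B3LYP-D3(BJ)/def2-SVP raises the barrier, counted from the separated molecules, by 6.3 kcal/mol.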